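The bonds to be broken in `COc1ccc([C:6]2=[CH:7][CH2:3][C:5](=O)[O:2][C@@H:4]2C)cc1>>COc1ccc(/[C:6]([CH:7]=[CH2:3])=[CH:4]\C)cc1.O=[C:5]=[O:2]` are C3-C5 and C4-O2. The step drawn here, read from left to right, is a retro-hetero-Diels-Alder loss of carbon dioxide from a 3,6-dihydro-2-pyranone to a diene. The reactant `COc1ccc([C:6]2=[CH:7][CH2:3][C:5](=O)[O:2][C@@H:4]2C)cc1` is a cyclic ester with a six-membered ring, whose atoms run C6, C7, C3, C5, O2, C4. C5 is the carbonyl carbon of the ester: beyond its bonds to C3 and O2 it carries a doubly bonded oxygen outside the ring. C3 is a methylene carbon between C5 and C7. C4 is a stereocentre that bears one hydrogen and a methyl group and is bonded to O2 and C6. C6 carries a para-methoxyphenyl group and is joined to C7, which bears one hydrogen, by the double bond of the ring. One product, `[CH2:3]=[CH:7]/[C:6](=[CH:4]/C)c1ccc(OC)cc1`, is an open-chain diene with the carbon sequence C3, C7, C6, C4. C3-C7 rises to a double bond and C3 becomes a methylene end of the diene. C7-C6 drops to a single bond. C6-C4 rises to a double bond, drawn with a defined geometry, and C4 is no longer a stereocentre. The para-methoxyphenyl group stands on an inner carbon of the diene, C6, and the methyl group on a terminal one, C4. The other product, `O=[C:5]=[O:2]`, consists of C5 and its two oxygens, and O2-C5 rises to a double bond. All barriers rest on electronic energies from B3LYP-D3(BJ)/def2-SVP; the structures are the gas-phase ones throughout, and a solvent model is laid on them in single-point calculations; each barrier stands above the reactant at its lowest located minimum. This step's barrier is 34.6 kcal/mol in a conductor-like polarizable continuum model of acetonitrile and 35.1 kcal/mol in the SMD (solvation model based on density) continuum model of acetonitrile: a change of +0.5 kcal/mol. Taking the 493 counted steps of the class together, the shift of the barrier has +0.7 kcal/mol as its median and +0.3 kcal/mol to +1.1 kcal/mol as the span of eight in ten; this step belongs to those counted and lies within that span. Should a further step of the class come up, the barrier in the conductor-like model of acetonitrile plus 0.7 kcal/mol serves as the estimate of the one in the SMD model of acetonitrile, in most cases within 0.4 kcal/mol (so far does the span reach from its median); the margin is on the shift alone, not on how true either model is; with 0.4 kcal/mol of margin on 0.7 kcal/mol, eight cases of ten share the sign of the shift, while its size runs from +0.3 kcal/mol to +1.1 kcal/mol. Taking this step as the case, 34.6 kcal/mol plus 0.7 kcal/mol is 35.3 kcal/mol; in the SMD model of acetonitrile the calculation finds 35.1 kcal/mol; the gap, 0.2 kcal/mol, lies inside the margin; the barrier in the conductor-like model of acetonitrile, left as it is, lies 0.5 kcal/mol from the value computed in the SMD model of acetonitrile.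

How often such an estimate holds was counted on some computed cases of the class; for further cases it may hold less often.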